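`CCC(=O)CC[C:4](C)([CH3:1])[Se@@:3](C)=[O:5]>>CCC(=O)CC[C:4](C)=[CH2:1].C[Se:3][OH:5]`

`C[Se@:3](=[O:5])[C:4](C)(CCC1CC1)[CH3:1]>>C[Se:3][OH:5].C[C:4](CCC1CC1)=[CH2:1]`

Taken from left to right as drawn, each of the two reactions is a selenoxide syn elimination.

The propanoyl member and the cyclopropyl member share one reacting core on the left-hand side: Se3 carries a methyl group and O5 and is bonded to the quaternary carbon C4, which also bears a methyl group, the methyl carbon C1 with its hydrogen H1, and a two-carbon chain. Each left-hand side is a single molecule. Each right-hand side holds two molecules: an alkene with C4 and the terminal methylene carbon C1 at its double bond, and a small selenium compound in which Se3 holds a methyl group and O5, with the former H1 on O5. This selenium compound is identical for the two members. In both reactions, H1-O5 forms, H1-C1 breaks, C4-Se3 breaks, Se3-O5 drops to a single bond, and C1-C4 rises to a double bond. The one changed group stands at the free end of the two-carbon chain: the propanoyl group, a carbonyl carbon bearing an ethyl group, in the propanoyl member, and a three-membered carbon ring in the cyclopropyl member. Two methylene groups separate it from C4, on the left-hand side and in the alkene on the right-hand side alike. The group therefore stands further off from the atoms whose bonds change, on each side.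

The level B3LYP-D3(BJ)/def2-SVP and electronic energy are common to the four reaction energies; for both members the reaction energy is taken between the separate, relaxed molecules of the two sides, right-hand side less left-hand side; the structures of reactants and products were optimised once, in the gas phase, and both media use them; reaction energies are ranked with their signs, the more negative being the lower, and not ranked at 1.0 kcal/mol or less apart.

In the gas phase the propanoyl member shows a reaction energy of 7.5 kcal/mol, the cyclopropyl member one of 3.4 kcal/mol; the cyclopropyl member's reaction energy is the lower of the two, by 4.1 kcal/mol.

In a conductor-like polarizable continuum model of toluene, 7.2 kcal/mol is computed as the reaction energy of the propanoyl member, 4.1 kcal/mol as that of the cyclopropyl member: the cyclopropyl member is lower in reaction energy by 3.1 kcal/mol.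

The cyclopropyl member's reaction energy less the propanoyl member's equals the energy of an exchange on paper, in which the cyclopropyl member's reaction runs forwards and the propanoyl member's backwards.

From the gas phase to the conductor-like model of toluene, -0.3 kcal/mol is the shift of the propanoyl member's reaction energy and +0.7 kcal/mol that of the cyclopropyl member's; with its sign, the difference is -4.1 kcal/mol before and -3.1 kcal/mol after the change, 1.0 kcal/mol apart.

Within the class (67 counted pairs from 71 reactions), one reaction energy shifts by 0.4 kcal/mol and a pair's difference by 0.5 kcal/mol (median sizes); in eight pairs out of ten the difference changes by 0.9 kcal/mol at most; for the 49 pairs that can be ranked in the gas phase, the ranking in the conductor-like model of toluene is the same in 44, reversed in none and too close to call in 5; the pairs counted for the class include this pair.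

In the case of one more pair from this class, take the difference in the conductor-like model of toluene to be its value in the gas phase: within 0.9 kcal/mol of that value eight times out of ten; of the 49 ranked pairs the ranking survives in 44; single reaction energies are shifted no more than differences in this class: 0.4 kcal/mol against 0.5 kcal/mol in the median; what is measured is the change of medium, not the error of the continuum model.

This pair's own difference changes by 1.0 kcal/mol between the two settings, outside the rule's 0.9 kcal/mol; in the gas phase as in the conductor-like model of toluene, the lower reaction energy belongs to the cyclopropyl member.

How often such an estimate holds was counted on some computed cases of the class; for further cases it may hold less often.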